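`C[Si](C)(C)C/[CH:7]=[CH:1]\[CH2:8][N:9]=[N+:5]=[N-:2]`

A trimethylsilylmethyl group sits on C7 and an azide group on C8 in the step drawn as `C[Si](C)(C)C/[CH:7]=[CH:1]\[CH2:8][N:9]=[N+:5]=[N-:2]>>C[Si](C)(C)C[C@@H:7]([CH:1]=[CH2:8])[N:2]=[N+:5]=[N-:9]`. As drawn, from left to right, this step is a [3,3]-sigmatropic shift of an allylic azide (Winstein rearrangement). The reactant is an open-chain alkene in which C7 and C1 share the double bond and each carries one hydrogen; the silylmethyl group on C7 and the azidomethyl arm on C1 stand cis across that bond. C8 is the methylene carbon of that arm, and it holds the azide through N9, with N5 as the central, formally positive nitrogen and N2 as the terminal, formally negative one. The product is also an allylic azide, with its azide group on C7. N2-C7 is the new bond, and N9-C8 breaks. C8-C1 rises to a double bond, and C1-C7 drops to a single bond. C8 is the methylene end of a vinyl group in the product and carries no nitrogen. C7 bears four different groups there: hydrogen, the silylmethyl group, the vinyl group and the azide, and the product is drawn with one configuration at this carbon. N9 is the terminal, formally negative nitrogen on the product side. A reaction energy is the difference between the reactant and the product, each at its lowest located minimum; one set of geometries, optimised at B3LYP-D3(BJ)/def2-SVP, serves both levels; electronic energies in the gas phase are used throughout. This step's reaction energy is 1.8 kcal/mol at B3LYP-D3(BJ)/def2-SVP and 0.8 kcal/mol at ωB97M-V/def2-TZVP, a shift of -1.0 kcal/mol. In this class, with 108 steps counted, the shift has its median at -1.6 kcal/mol; -2.5 kcal/mol to -0.5 kcal/mol holds eight of ten; this step is among those counted and lies inside that span. As to a further step of the class, the reaction energy at ωB97M-V/def2-TZVP is estimated as the one at B3LYP-D3(BJ)/def2-SVP less 1.6 kcal/mol; 1.1 kcal/mol is the margin, that span's farthest reach from its median; it is the shift's spread that the margin measures: how near either level comes to the true value is another matter. On this step: 1.8 kcal/mol less 1.6 kcal/mol gives 0.2 kcal/mol; the calculation at ωB97M-V/def2-TZVP has 0.8 kcal/mol; the difference, 0.6 kcal/mol, is inside the margin.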